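`C[C:6](C)=[N:2][C:8](N)=[CH2:7]`

Two methyl groups on C6 and an amino group on C8 are what the reacting atoms carry in `C[C:6](C)=[N:2][C:8](N)=[CH2:7]>>C[C:6]1(C)[N:2]=[C:8](N)[CH2:7]1`; C7 is a methylene end and N2 bears no hydrogen. A carbon-carbon bond forms, a carbon-nitrogen single bond becomes a double bond, a carbon-carbon double bond becomes a single bond and a carbon-nitrogen double bond becomes a single bond: this step and the other members of its class, steps that start from one molecule, taken from a public data set and computed anew, share this pattern of bonds. Of a structure only the changing bonds, and which of them have an atom in common, decide on membership; 10 non-hydrogen atoms is the largest member's size. The reactant, `[CH2:7]=[C:8](N)[N:2]=[C:6](C)C`, is an open chain with a double bond at each end of the reacting stretch: C7 is double-bonded to C8, N2 is double-bonded to C6, and a single bond links C8 to N2. C6 and C8 both lack hydrogen, each having three neighbours among the non-hydrogen atoms. The two ends of that stretch, C6 and C7, are the atoms that join, and C6-C7 forms. C8-C7 drops to a single bond, C8-N2 rises to a double bond, and C6-N2 drops to a single bond. At the saddle point the four reacting atoms form a ring. The product, `C[C:6]1(C)[CH2:7][C:8](N)=[N:2]1`, holds a new ring of four atoms: C6 is now a saturated ring carbon bearing its two methyl groups, C7 a ring methylene between C6 and C8, and C8 carries the amino group beside its double bond to N2. Counted from the minimum at the reactant end of the path: electronic energies, gas phase, geometries from B3LYP-D3(BJ)/def2-SVP throughout. From B3LYP/def2-SVP to B3LYP-D3(BJ)/def2-SVP this step's barrier goes from 36.0 kcal/mol to 35.5 kcal/mol: by -0.5 kcal/mol. The class's own record, 289 steps computed alike: a median move of -0.3 kcal/mol, eight of ten from -0.8 kcal/mol to +0.1 kcal/mol: this step lies inside that span. The class's median move is small, -0.3 kcal/mol, so it is the allowance that counts; for a next step of this class computed alike, add the class's median to its barrier at B3LYP/def2-SVP and allow 0.5 kcal/mol either way for the barrier at B3LYP-D3(BJ)/def2-SVP: eight of ten or more of the counted steps lay inside. If nothing is added, this step's barrier at B3LYP/def2-SVP is 0.5 kcal/mol off the one at B3LYP-D3(BJ)/def2-SVP; adding the median gives 35.7 kcal/mol and leaves 0.2 kcal/mol: within the allowance. The 289 steps counted include this step.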